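Shown the step `COC(=O)[C@:1]12[C@@H](CC#N)C[C@H:3]([CH:8]=[CH:4]1)[O:2][C:5]2=O>>COC(=O)[C:1]1=[CH:4][CH:8]=[CH:3]C[C@@H]1CC#N.O=[C:5]=[O:2]`, the forecaster pictured the lactone bridge leaving as carbon dioxide. The step drawn here, read from left to right, is a retro-Diels-Alder loss of carbon dioxide from the bicyclic adduct of a 2-pyrone and an alkene.

Read the drawing from the left. C1 is a bridgehead carbon: it carries the ester group and is bonded to C5, the carbonyl carbon of the bridge. C3 is the other bridgehead, and it is bonded to O2, the ring oxygen that leads on to C5. C4 and C8 carry the double bond of the reactant. The ring carbon next to C1 bears a methylene that ends in the cyano group, and a second methylene links that carbon to C3. The bonds C1-C5 and C3-O2 break. C1-C4 and C8-C3 rise to double bonds, C4-C8 drops to a single bond, and O2-C5 rises to a double bond in carbon dioxide. The six-membered carbon ring stays, now as a conjugated diene, with the ester group still on C1.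

The forecaster reasoned that a rigid bicyclic lactone should need heat to lose carbon dioxide. It reasoned that the gain in entropy should appear only past the saddle point. The forecaster judged the barrier from these two points. The forecaster argued that the ester group on C1 should take up negative charge as C1-C5 stretches, so it expected that bond to stretch further. The forecaster expected C3-O2 to stretch less, since loss of the oxygen should leave C3 short of electrons with only the neighbouring alkene to help. The forecaster concluded that the saddle point should be central, with the breaking bonds and the new pi bonds all part way along.

Now the saddle point itself. For the carbon-carbon bond of the bridge, the optimised structures have C1-C5 measuring 1.54 Å at the reactant end of the path and C1-C5 measuring 1.83 Å at the transition state. The forecast of 2.25 Å for C1-C5 came out 0.42 Å too long. The carbon-oxygen bond of the bridge starts from C3-O2 measuring 1.46 Å at the reactant end of the path and reaches C3-O2 measuring 2.14 Å at the transition state. The forecast of 2.05 Å for C3-O2 came out 0.09 Å too short, which counts as a hit. The forecast that C1-C5 would stretch further than C3-O2 does not hold.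

Lengths are one measure, and electrons are another. Here by bond order is meant the Wiberg bond order in the IAO basis, by charge the IAO charge, at B3LYP-D3(BJ)/def2-SVP. At the breaking bonds, the bond order of C3-O2 at the transition state, 0.28, is smaller than that of C1-C5, 0.55. Around the carbon ring the same structure carries a C1-C4 bond order of 1.22 at the transition state, a C8-C3 bond order of 1.39 and a C4-C8 bond order of 1.49. The leaving fragment has an O2-C5 bond order of 1.52. On O2 the path starts with -0.33 e on O2 at the reactant end of the path and reaches -0.43 e on O2 at the transition state. Its neighbour in the fragment has 0.51 e on C5 at the reactant end of the path and 0.53 e on C5 at the transition state.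

How far has each breaking bond come? C1-C5 has made 39% of its change in bond order, and C3-O2 has made 69% of its change in bond order. On average the two breaking bonds stand at 54% of their change in bond order. The blind forecast that the transition state would be central holds: the saddle point is central. The path runs in one stage, and along the path C1-C5 lags behind C3-O2.

That leaves the energies. As a convention, energies are given in free energy (low modes after Grimme, 1 atm) at ωB97M-V/def2-TZVP//B3LYP-D3(BJ)/def2-SVP in the gas phase, unless something else is named, and a barrier is counted from the minimum at the reactant end of the path. The calculation gives a -15.2 kcal/mol reaction energy in free energy (low modes after Grimme, 1 atm) between the minima at the two ends of the path at ωB97M-V/def2-TZVP//B3LYP-D3(BJ)/def2-SVP in the gas phase. Going from the gas phase to a conductor-like polarizable continuum model of toluene at B3LYP-D3(BJ)/def2-SVP, in electronic energy, moves the barrier, counted from the reactant at its lowest located minimum, by 0.7 kcal/mol, which counts as about the same. Going from the gas phase to a conductor-like polarizable continuum model of acetonitrile at B3LYP-D3(BJ)/def2-SVP, in electronic energy, lowers the barrier, counted from the reactant at its lowest located minimum, by 1.5 kcal/mol. Now the height of the climb. On the geometries optimised at B3LYP-D3(BJ)/def2-SVP, the saddle point's and those of the minima on both sides, the barrier in free energy (low modes after Grimme, 1 atm) above the minimum at the reactant end of the path in the gas phase comes to 25.4 kcal/mol at B3LYP-D3(BJ)/def2-SVP, 32.1 kcal/mol at M06-2X/6-311+G(d,p), 34.3 kcal/mol at M06-2X/6-31G(d), 32.8 kcal/mol at M06-2X/def2-TZVP and 32.4 kcal/mol at ωB97M-V/def2-TZVP. The blind forecast of 31.0 kcal/mol for the barrier in free energy (low modes after Grimme, 1 atm) above the minimum at the reactant end of the path at ωB97M-V/def2-TZVP//B3LYP-D3(BJ)/def2-SVP in the gas phase came out 1.4 kcal/mol too low, which counts as a hit.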